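Student: Which bonds have to be made and broken in `C/[N:8]=[N+:9](\C)[N-:6]C(=O)CC#N.N#CC[C:5]#[CH:2]>>C[N:8]1[N:9](C)[N:6](C(=O)CC#N)[C:5](CC#N)=[CH:2]1`?

Tutor: Two bonds have to be made, N8-C2 and N6-C5. As drawn, from left to right, this step is a 1,3-dipolar cycloaddition of an azimine to an alkyne.

On the left stand two molecules. The azimine `C/[N:8]=[N+:9](\C)[N-:6]C(=O)CC#N` is an open chain of three nitrogens, N8, N9 and N6, with N8 and N9 joined by a double bond. N9 carries the formal positive charge, and N6, its other neighbour, carries the formal negative charge. N8 and N9 each bear a methyl group. N6 bears an acyl group: its carbonyl carbon is joined to a methylene, and that methylene to a cyano group. The alkyne `[CH:2]#[C:5]CC#N` has C2 and C5 joined by a triple bond. C2 stands at the end of the chain and bears one hydrogen; C5 bears a methylene that ends in a cyano group.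

On the right stands one molecule, `C[N:8]1[CH:2]=[C:5](CC#N)[N:6](C(=O)CC#N)[N:9]1C`, a five-membered ring of three nitrogens and two carbons, with formal charges nowhere. As for breaking, no pair of atoms bonded on the left is parted on the right. N8-N9 drops to a single bond, and C2-C5 is a double bond in the ring. The new bond N8-C2 joins the methyl-bearing end of the nitrogen chain to the alkyne carbon with the hydrogen, and the new bond N6-C5 joins the acyl-bearing end to the alkyne carbon with the methylene.

Each reaction energy is taken between the separate, relaxed molecules of the two sides; both levels are run on one set of geometries, from B3LYP-D3(BJ)/def2-SVP; the energies are electronic, in the gas phase. From B3LYP-D3(BJ)/def2-SVP to B3LYP-D3(BJ)/def2-TZVP this step's reaction energy goes from -66.0 kcal/mol to -56.8 kcal/mol; that is a shift of +9.2 kcal/mol. In this class, with 413 steps counted, the median shift is +9.5 kcal/mol and eight of ten fall between +7.8 kcal/mol and +11.4 kcal/mol; this step is among those counted and lies inside that span. On a further step of the class, add 9.5 kcal/mol to the value at B3LYP-D3(BJ)/def2-SVP, and the result estimates its reaction energy at B3LYP-D3(BJ)/def2-TZVP, usually to within 1.9 kcal/mol (how far the span above reaches from its median); that margin is on the change of level alone. This step by the rule: -66.0 kcal/mol plus 9.5 kcal/mol comes to -56.5 kcal/mol; the calculation at B3LYP-D3(BJ)/def2-TZVP has -56.8 kcal/mol; the difference, 0.3 kcal/mol, is inside the margin.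

How often such an estimate holds was counted on some computed cases of the class; for further cases it may hold less often.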